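Question: for the step `CC(=O)c1ccc(-c2cc[c:3]([N+:2]#[C-:5])cc2)cc1>>CC(=O)c1ccc(-c2cc[c:3]([C:5]#[N:2])cc2)cc1`, what has to happen to C3-N2 and C3-C5, and what does the step come to in energy? As drawn, from left to right, this step is a rearrangement of an isocyanide to a nitrile.

Answer: C3-C5 forms and C3-N2 breaks: one bond is new on the product side, one is gone, and C3 is the atom common to both. The bond that breaks joins a ring carbon to nitrogen; the bond that forms joins that ring carbon to carbon. The reactant `[C-:5]#[N+:2][c:3]1ccc(-c2ccc(C(C)=O)cc2)cc1` is a biphenyl, two benzene rings joined by one carbon-carbon bond. One ring bears an acetyl group para to that link; the other bears the isocyano group at C3, also para to the link. On the reactant side this group is attached to the ring through N2. N2 is its inner atom and carries a formal positive charge, while C5 is its terminal atom and carries a formal negative charge, the two being joined by a triple bond. The product `CC(=O)c1ccc(-c2cc[c:3]([C:5]#[N:2])cc2)cc1` is the biphenyl ketone whose second ring bears a cyano group at C3. On the product side this group is attached to the ring through C5. C5 is now the inner atom and N2 the terminal one, again joined by a triple bond, and neither carries a formal charge. Each side is a single neutral molecule.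

Energies, geometries and harmonic frequencies alike come from B3LYP-D3(BJ)/def2-SVP, gas phase; throughout this class one molecule becomes another; each reaction energy is the difference between the reactant and the product, each at its lowest located minimum: what the product side has, less what the reactant side has; each species counts as an ideal gas at 1 atm, 298.15 K. A correction of +0.4 kcal/mol leads from this step's reaction energy of -19.3 kcal/mol in electronic energy to -18.9 kcal/mol in free energy. +0.1 kcal/mol is the entropy term by itself: with the count of molecules unchanged, translation carries over and rotation nearly so; beside the entropy term stands +0.3 kcal/mol of zero-point energy and thermal enthalpy. Over all 14,077 computed steps in which one molecule becomes another, whatever their class, none larger than 26 non-hydrogen atoms, 0.0 kcal/mol is the median correction, and from -1.7 kcal/mol to +2.8 kcal/mol lie four in five; without a class to go by, the estimate is the electronic reaction energy itself, give or take 2.8 kcal/mol. Counting this class alone, 192 steps give a median correction of +0.4 kcal/mol, four in five between +0.1 kcal/mol and +0.5 kcal/mol; this step's own correction lies inside that range. The reaction energy in free energy of a further step of this class is estimated by its electronic reaction energy plus 0.4 kcal/mol, the margin being 0.3 kcal/mol (how far that range reaches from its median); both margins are on the correction between the two kinds of energy, neither on the level's own error. Here the rule by the count of molecules leaves -19.3 kcal/mol as it stands, and the calculation gives -18.9 kcal/mol: a gap of 0.4 kcal/mol, inside that rule's margin of 2.8 kcal/mol. The class's rule on this step: -19.3 kcal/mol plus 0.4 kcal/mol gives -18.9 kcal/mol, which is the computed value to the tenth; on this step the class's rule is the closer of the two.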